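Which bonds change in the step `COC[C@H:8]1[CH:2]=[N:7][CH2:6]1>>COC/[CH:8]=[CH:2]\[N:7]=[CH2:6]`, what barrier does the calculation give for it, and what is to be allowed for on a next step of this kind?

C8 carries a methoxymethyl group and one hydrogen: from C8 the side chain runs through a methylene to an ether oxygen and ends in a methyl group. C8 is also the one stereocentre of the reactant as drawn. Its ring neighbour C2 carries one hydrogen and no other group. N7 carries no hydrogen and no substituent; it has a double bond to C2 and a single bond to C6. C6 is an unsubstituted methylene, and its single bond to C8 closes the ring. The reactant `COC[C@H:8]1[CH:2]=[N:7][CH2:6]1` is therefore a four-membered ring made up of C8, C2, N7 and C6, with the side chain as its only substituent.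

As drawn, from left to right, this step is a four-electron ring opening of a 1-azetine.

Of the four ring bonds, C8-C6 breaks, and no bond forms between atoms that were unbonded in the reactant. C8-C2 rises to a double bond. N7-C6 rises to a double bond. C2-N7 drops to a single bond. No bond of the methoxymethyl group changes.

The product `[CH2:6]=[N:7]/[CH:2]=[CH:8]\COC` has no ring. What is new in it is an open chain with two double bonds, linked through the single bond at N7. C6 is now a methylene at the end of that chain, bonded to N7 alone. C8 is no longer a stereocentre: it is an alkene carbon bearing one hydrogen and the methoxymethyl group, which stands cis to N7 as drawn.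

Electronic energies in the gas phase, barriers from the reactant at its lowest located minimum; both levels on geometries from B3LYP-D3(BJ)/def2-SVP. +3.3 kcal/mol: by so much this step's barrier moves from B3LYP-D3(BJ)/def2-SVP, 35.1 kcal/mol, to ωB97M-V/def2-TZVP, 38.4 kcal/mol. The class's own record, 328 steps computed alike: a median move of +3.7 kcal/mol, eight of ten from +2.7 kcal/mol to +5.3 kcal/mol: this step lies inside that span. For a next step of this class computed alike: add the class's median to the barrier at B3LYP-D3(BJ)/def2-SVP and allow for 1.6 kcal/mol: so near the sum came to the barrier at ωB97M-V/def2-TZVP in eight of ten or more of these steps. This step's own sum, 38.8 kcal/mol, misses its barrier at ωB97M-V/def2-TZVP by 0.4 kcal/mol: within the allowance.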